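Read off `N#CC[N:4]=[N+:1]=[N-:8].[CH:9]#[CH:6]>>N#CC[n:4]1[n:1][n:8][cH:6][cH:9]1`, N4 carries a methylene group, and that methylene carries the cyano group. N4 is double-bonded to N1 and N1 to N8, a chain of three nitrogens that ends at N8 with no further group. N1 bears a formal positive charge, N8 a formal negative charge, and N4 is formally neutral. The other molecule is acetylene: C9 is triple-bonded to C6, and each carbon carries one hydrogen.

Which atoms become neighbours? The product is a five-membered ring. Going around it, one meets N4, N1, N8, C6, C9 and then N4 again. Two bonds form, N4-C9 and N8-C6, and no bond breaks as drawn. Nothing leaves, so every atom of the two molecules stands in the product.

Which nitrogens take part in the new bonds? The two ends of the chain do. N1 stays between N4 and N8 and gains no new neighbour. In the product N4 is bonded to N1, to C9 and to the methylene group, and the cyano group stays on that methylene.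

Does the way the two molecules meet change the product? N4 carries the methylene group and N8 carries none. C9 and C6 each carry one hydrogen and no other group, so either carbon can bond to N4 and the same ring results.

What becomes of the bonds already there? N1-N8, drawn double in the azide, is a ring bond in the product. C9-C6, drawn triple in acetylene, is a ring bond too. The product is drawn with no formal charges.

What does it cost to bring the two molecules to the saddle point on the way to this product?

Energies are electronic, at B3LYP-D3(BJ)/def2-SVP; the barrier is counted from the complex of the two partners; each number in a solvent rests on single points at the gas-phase geometries and is set against the gas phase; 0.5 kcal/mol or less counts as about the same. The calculation gives this step a barrier of 16.9 kcal/mol in the gas phase.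

With the conductor-like model, acetonitrile raises the barrier by 0.3 kcal/mol; toluene raises it by 0.2 kcal/mol: both count as about the same as in the gas phase. With SMD, acetonitrile lowers the barrier by 0.4 kcal/mol; toluene lowers it by 0.7 kcal/mol: the first counts as about the same as in the gas phase. For toluene SMD leaves the barrier 0.9 kcal/mol below the conductor-like model's, the larger of the two gaps between the models.

Charges are IAO charges. The labelled atoms are the three azide nitrogens N4, N1 and N8 and the two acetylene carbons C9 and C6; at them N4-C9 and N8-C6 form, and the bond order changes in N1-N8 and C9-C6. The labelled atoms bear 0.26 e less charge, whatever its sign, at the transition state than at the reactant end of the path. Take 100 steps computed alike whose labelled atoms bear over 0.10 e less charge, signs aside, at the transition state: acetonitrile in the conductor-like model lowers the barrier in 31 of them, leaves it about the same in 35 and raises it in 34; this step is among the 35 with about the same barrier; in SMD acetonitrile leaves this step's barrier about the same.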